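`CCC/[CH:9]=[CH:6]\[O:7][CH2:3][C:1]#[CH:8]`

One bond has to be made, C9-C8, and one has to be broken, O7-C3, in `CCC/[CH:9]=[CH:6]\[O:7][CH2:3][C:1]#[CH:8]>>CCC[C@H:9]([CH:8]=[C:1]=[CH2:3])[CH:6]=[O:7]`. The step drawn here, read from left to right, is a propargyl Claisen-type [3,3]-sigmatropic rearrangement to an allene. The starting material is an ether with two different carbon arms on O7, and neither side of the reaction carries a formal charge. On one arm O7 is bonded to C6, a vinylic carbon with one hydrogen, and C6 is doubly bonded to C9. C9 carries one hydrogen and a straight propyl chain, and that chain and O7 stand on the same side of the double bond. On the other arm O7 is bonded to C3, a methylene carbon, and C3 is bonded to C1 of a terminal alkyne, whose other end is C8 with its one hydrogen. C9 and C8 are the two ends of the chain C9, C6, O7, C3, C1, C8, and at the saddle point these six reacting atoms form a ring. The new bond C9-C8 joins those two ends, and O7-C3 breaks. Four further bonds change in the same step: C6-O7 rises to a double bond, C3-C1 rises to a double bond, C9-C6 drops to a single bond, and C1-C8 drops from a triple bond to a double bond. Every hydrogen stays on its carbon. The product holds an aldehyde and an allene in one molecule: C6 and O7 are now a formyl group, and C8, C1 and C3 are an allene with C3 as its methylene end. C9 now bears a hydrogen, the propyl chain, the formyl group and the allene, and it is a stereocentre, drawn as one configuration. In this class one molecule passes through the saddle point; level, geometries and harmonic frequencies: B3LYP-D3(BJ)/def2-SVP, gas phase; both barriers count from the reactant at its lowest located minimum. Vibrations keep half a quantum each even at absolute zero: the zero-point energy; its change on the way to the saddle point goes into the barrier. A correction of -1.6 kcal/mol leads from 27.1 kcal/mol in electronic energy to 25.5 kcal/mol with zero-point energy. 177 reactions of the class are counted: their median correction is -1.8 kcal/mol, and four of five run from -2.0 kcal/mol to -1.1 kcal/mol. Among these reactions a correction of -1.8 kcal/mol brought the electronic barrier to the one with zero-point energy, within a margin of 0.7 kcal/mol, in at least four cases in five. Here: 25.3 kcal/mol with the median correction, 25.5 kcal/mol by the calculation: 0.2 kcal/mol apart, inside the margin.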